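In the ylide `[CH2:2]=[N+:7]([CH2-:5])C` a methyl group sits on N7, and the end carbons C2 and C5 each carry two hydrogens. The alkyne `C[C:6]#[C:4]c1c(F)c(F)c(F)c(F)c1F` carries a methyl group on C6 and a pentafluorophenyl group on C4. In the second member, the alkyne `C[C:6]#[C:4]C(C)C` keeps that methyl group on C6 and has an isopropyl group on C4. For the pentafluorophenyl member the reaction as drawn is `C[N+:7](=[CH2:2])[CH2-:5].C[C:6]#[C:4]c1c(F)c(F)c(F)c(F)c1F>>C[N:7]1[CH2:2][C:6](C)=[C:4](c2c(F)c(F)c(F)c(F)c2F)[CH2:5]1`: C2-C6 and C5-C4 form, the triple bond C6-C4 becomes a double bond, the double bond C2-N7 becomes a single bond, and a ring of five atoms closes. The two members differ in this one group, which stands directly on an atom that gains a bond.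

The forecaster reasoned that the rate would depend mainly on how low the empty orbital of the alkyne would lie. It thought that the two alkyl groups of the isopropyl member would raise that orbital, and that the isopropyl group would stand in the way of C5 at C4. It reasoned that the fluorinated ring should lower that orbital through conjugation and through the pull of the fluorines. The forecaster concluded that the pentafluorophenyl member should have the lower barrier, and it guessed a definite size for the gap.

Here the level is ωB97M-V/def2-TZVP//B3LYP-D3(BJ)/def2-SVP in the gas phase, energies are told in electronic energy and a barrier is measured from the complex of the two partners, save where something else is named. The blind forecast that the pentafluorophenyl member would have the lower barrier holds: the barrier in electronic energy above the complex of the two partners at ωB97M-V/def2-TZVP//B3LYP-D3(BJ)/def2-SVP in the gas phase for the isopropyl member, 6.6 kcal/mol, is higher than that for the pentafluorophenyl member, 3.8 kcal/mol. As for the size of the gap, the blind forecast of 5.0 kcal/mol for the gap by which the pentafluorophenyl member would lie below the other, both barriers taken in electronic energy above the complex of the two partners at ωB97M-V/def2-TZVP//B3LYP-D3(BJ)/def2-SVP in the gas phase, came out 2.2 kcal/mol too large. With the group on C4 exchanged, the barrier in electronic energy above the complex of the two partners at ωB97M-V/def2-TZVP//B3LYP-D3(BJ)/def2-SVP in the gas phase of the isopropyl member lies 2.8 kcal/mol above that of the pentafluorophenyl member. For comparison, the pentafluorophenyl member has a barrier of 2.5 kcal/mol in electronic energy above the complex of the two partners at B3LYP-D3(BJ)/def2-SVP in the gas phase for the pentafluorophenyl member. The isopropyl member shows a barrier of 5.7 kcal/mol in electronic energy above the complex of the two partners at B3LYP-D3(BJ)/def2-SVP in the gas phase for the isopropyl member.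

Charges are IAO charges and bond orders are Wiberg bond orders in the IAO basis, at B3LYP-D3(BJ)/def2-SVP. The exchanged group sits on C4. How far has C5-C4 come at the transition state, and how far C2-C6? At the transition state of the isopropyl member, C5-C4 and C2-C6 are about equally far along. How evenly do the bonds change in each member? The synchronicity at the transition state of the pentafluorophenyl member, 0.76, is smaller than that at the transition state of the isopropyl member, 0.99. The transition state is early in both members, and the two members are about the same in the mean share of their change in bond order that the two forming bonds have made, the charge on C2, the charge on C5 and the charge on C4, all at the transition state. The step ends in `CC1=C(c2c(F)c(F)c(F)c(F)c2F)CN(C)C1` for the pentafluorophenyl member and in `CC1=C(C(C)C)CN(C)C1` for the isopropyl member, and the reaction energy in electronic energy between the minima at the two ends of the path at ωB97M-V/def2-TZVP//B3LYP-D3(BJ)/def2-SVP in the gas phase for the isopropyl member, -78.7 kcal/mol, is higher than that for the pentafluorophenyl member, -81.5 kcal/mol.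

C6 carries the methyl group and is bonded to C4 across the triple bond. The charge on C6 at the transition state of the pentafluorophenyl member, -0.02 e, is more positive than that at the transition state of the isopropyl member, -0.09 e. Does the charge on C6 at the transition state go along with the barrier?

In this pair the lower barrier in electronic energy above the complex of the two partners at ωB97M-V/def2-TZVP//B3LYP-D3(BJ)/def2-SVP in the gas phase goes with the less negative charge on C6 at the transition state.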